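Which alkyne carbon does the methylene carbon of `C=[N+](C)[N-]C(C)=O` bond to when it meets `C#CCl`: the one with the chlorine, or the one with the hydrogen?

Read the structures before you touch any energy. In `CC(=O)[N-:3][N+:5](C)=[CH2:9]`, N3 carries the acetyl group and a formal negative charge. N5 carries the methyl group and a formal positive charge, and it is double-bonded to the methylene carbon C9. N3 and C9 are the two atoms that bond to the alkyne. In `Cl[C:6]#[CH:8]`, C6 carries the chlorine, C8 carries the hydrogen, and a triple bond joins them. What can N3 and C9 do with that pair of carbons? You can match them up in two ways, and that is your fork.

On the substituted carbon at carbon path, C9-C6 forms and N3-C8 forms. The product is `CC(=O)[N:3]1[N:5](C)[CH2:9][C:6](Cl)=[CH:8]1`, with the chlorine-bearing carbon bonded to C9. On the substituted carbon at nitrogen path, C9-C8 forms and N3-C6 forms. The product is `CC(=O)[N:3]1[N:5](C)[CH2:9][CH:8]=[C:6]1Cl`, and here the chlorine-bearing carbon is bonded to N3. Either way, C9-N5 drops to a single bond and the triple bond between C6 and C8 drops to a double bond. Each product holds a five-membered ring.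

What is still open? How long are the forming bonds at each transition state? How far have they come? How high is each barrier, counted from the shared starting point? And which path comes out favoured?

Begin with C9 meeting the chlorine-bearing carbon. The optimised structure has C9-C6 at 2.22 Å and N3-C8 at 2.42 Å at the transition state of the substituted carbon at carbon path. To judge how far a bond has come you need a yardstick, and here bond orders are Wiberg bond orders in the IAO basis, at B3LYP-D3(BJ)/def2-SVP. On average the two forming bonds stand at 24% of their change in bond order at the transition state of the substituted carbon at carbon path.

Now swap the pairing, with C9 meeting the hydrogen-bearing carbon. The calculation finds C9-C8 at 2.27 Å and N3-C6 at 2.40 Å at the transition state of the substituted carbon at nitrogen path. On average the two forming bonds stand at 23% of their change in bond order.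

How high do these two saddle points stand? You need the energy convention for that: the level is ωB97M-V/def2-TZVP//B3LYP-D3(BJ)/def2-SVP in the gas phase and the energies are given in electronic energy, unless something else is named; a barrier is counted from the separated molecules. Going from the substituted carbon at nitrogen path to the substituted carbon at carbon path lowers the barrier in electronic energy above the separated molecules at ωB97M-V/def2-TZVP//B3LYP-D3(BJ)/def2-SVP in the gas phase by 2.3 kcal/mol, from 13.2 kcal/mol to 10.9 kcal/mol. On the choice of alkyne carbon, the substituted carbon at carbon path is favoured over the substituted carbon at nitrogen path, of the paths computed.

What sets the two transition states apart? Ask one thing at a time, and start with the overall progress of the forming bonds. The mean share of their change in bond order that the two forming bonds have made at the transition state of the substituted carbon at nitrogen path, 23%, and that at the transition state of the substituted carbon at carbon path, 24%, are about the same. Where does each structure stand along its own path? The transition state is early in both paths. How evenly do the two forming bonds advance at each saddle point? The synchronicity at the transition state of the substituted carbon at nitrogen path, 0.83, is larger than that at the transition state of the substituted carbon at carbon path, 0.76.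

Now turn to the two ring products, measured against the starting molecules. The reaction energy in electronic energy between the separate, relaxed molecules of the two sides at ωB97M-V/def2-TZVP//B3LYP-D3(BJ)/def2-SVP in the gas phase on the substituted carbon at nitrogen path, -62.7 kcal/mol, is higher than that on the substituted carbon at carbon path, -66.3 kcal/mol.

One last question for you: how far does the gap between the barriers hang on the method? The barrier in electronic energy above the separated molecules at B3LYP-D3(BJ)/def2-SVP in the gas phase on the substituted carbon at nitrogen path, 7.9 kcal/mol, and that on the substituted carbon at carbon path, 6.9 kcal/mol, are about the same.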